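At the reactant end of the path stand two partners. The ring `Clc1c[nH:6][c:7](=[O:5])cn1` has six atoms, two of them nitrogen; N6 carries H6, and the neighbouring C7 carries O5 through a double bond. The water molecule `[OH2:2]` carries H2 on O2. The change as drawn is `Clc1c[nH:6][c:7](=[O:5])cn1.[OH2:2]>>Clc1c[n:6][c:7]([OH:5])cn1.[OH2:2]`. The step drawn here, read from left to right, is a tautomerisation by a 1,3-proton shift over one relay molecule.

Reading the two sides against each other gives the bonds involved. H6-N6 and O2-H2 break; H6-O2 and O5-H2 form. C7-O5 drops to a single bond. N6, C7 and O5 make a chain of three atoms: H6 departs from one end of it, and H2 arrives at the other. O2 is the relay between the two ends. It takes up H6 and gives away H2, so the water molecule `O` on the right of the arrow has the same formula as the one on the left and holds a different hydrogen. The chlorine stays on its ring carbon, and the ring keeps its six atoms. The right side shows `Clc1c[n:6][c:7]([OH:5])cn1`, with O5 as a hydroxyl oxygen on C7 and N6 as a bare ring nitrogen.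

Barriers are counted from the complex of the two partners; unless something else is named they are given in electronic energy, in a conductor-like polarizable continuum model of water, at B3LYP-D3(BJ)/ma-def2-SVP (with p functions on hydrogen); the geometries were optimised in that medium too. By bond order is meant the Wiberg bond order in the IAO basis. The path has a single stage. Near the reactant end, the four bonds to look at are H6-O2, O5-H2, H6-N6 and O2-H2. Once 2% of the stretch of the path in which the bonds change lies behind, the electronic energy at B3LYP-D3(BJ)/ma-def2-SVP (with p functions on hydrogen) in a conductor-like polarizable continuum model of water has come to 1.2 kcal/mol above the complex of the two partners; H6-O2 measures 1.73 Å (bond order 0.11), O5-H2 measures 1.73 Å (0.12), H6-N6 measures 1.04 Å (0.77), O2-H2 measures 0.99 Å (0.75).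

Where does the transition state lie? The transition state is reached at 50% of the stretch of the path in which the bonds change. How high does it stand? The calculation gives a barrier of 13.8 kcal/mol in electronic energy above the complex of the two partners at B3LYP-D3(BJ)/ma-def2-SVP (with p functions on hydrogen) in a conductor-like polarizable continuum model of water. Beside it stands a barrier of 15.0 kcal/mol in electronic energy above the complex of the two partners at ωB97M-V/def2-TZVP//B3LYP-D3(BJ)/ma-def2-SVP (with p functions on hydrogen) in a conductor-like polarizable continuum model of water. How far have the bond changes come at that point? Judged by how far the bond changes have come at the transition state, 47% on average (under 40% early, over 60% late), the transition state is central; the per cent of the stretch says where it lies on the way, which is another measure. And at O2, which of the two bonds has come further? At the transition state, H6-O2 is further along than O2-H2.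

Do O5-H2 and O2-H2, the two bonds at H2, change one after the other or together? Along the path O5-H2 and O2-H2 change together. And the two bonds at H6: by what point of the stretch has each made half of its change? H6-O2 has made half of its change by 46% of the stretch of the path in which the bonds change, and H6-N6 has made half of its change by 47% of that stretch.

On the product side of the transition state, the bonds to look at are again H6-O2 and O5-H2, beside H6-N6 and O2-H2. Once 74% of the stretch of the path in which the bonds change lies behind, the electronic energy at B3LYP-D3(BJ)/ma-def2-SVP (with p functions on hydrogen) in a conductor-like polarizable continuum model of water has come to 5.9 kcal/mol above the complex of the two partners; H6-O2 measures 1.00 Å (bond order 0.69), O5-H2 measures 1.02 Å (0.65), H6-N6 measures 1.64 Å (0.18), O2-H2 measures 1.49 Å (0.21). The point at 74% of that stretch is not the path's end: its energy stands 3.8 kcal/mol above the minimum at the product end of the path. The calculation gives a reaction energy of 2.1 kcal/mol in electronic energy between the minima at the two ends of the path at B3LYP-D3(BJ)/ma-def2-SVP (with p functions on hydrogen) in a conductor-like polarizable continuum model of water.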